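`[CH2:3]=[O+:8][O-:7].c1cc([CH:5]=[CH2:9])cs1>>c1cc([C@H:5]2[O:7][O:8][CH2:3][CH2:9]2)cs1`

`[CH2:3]=[O+:8][O-:7].C1CC1[CH:5]=[CH2:9]>>C1CC1[C@H:5]1[O:7][O:8][CH2:3][CH2:9]1`

One class holds both reactions shown: taken from left to right as drawn, either one is a 1,3-dipolar cycloaddition of a carbonyl oxide to an alkene.

The two reactions differ in one group, the one on C5: a 3-thienyl group in the 3-thienyl member, a cyclopropyl group in the cyclopropyl member. On the left-hand side of each stand two separate molecules: the carbonyl oxide, with C3 doubly bonded to the positively charged O8 and the negatively charged O7 on O8, and an alkene, with C5 doubly bonded to the terminal methylene carbon C9. The 3-thienyl group is joined through a ring carbon of a five-membered ring that contains sulfur, the cyclopropyl group through a carbon of a three-membered ring of carbons. On the right-hand side of each stands one molecule without formal charges, built around a five-membered ring of two neighbouring oxygen atoms and three carbon atoms. The right-hand side has two bonds that the left-hand side lacks: C3-C9 forms, and O7-C5 forms. C3-O8 drops to a single bond, and C9-C5 drops to a single bond. The changed group sits on C5 on both sides, directly on an atom whose bonds change: a substituent of the alkene on the left, of the new ring on the right.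

For both members the reaction energy is taken between the separate, relaxed molecules of the two sides, right-hand side less left-hand side; the four numbers rest on the structures optimised at B3LYP-D3(BJ)/def2-SVP; what is compared throughout is the electronic reaction energy in the gas phase; two reaction energies within 1.0 kcal/mol of each other are too close to call; otherwise the more negative one is named as the lower.

At B3LYP-D3(BJ)/def2-SVP the 3-thienyl member shows a reaction energy of -65.2 kcal/mol, the cyclopropyl member one of -69.2 kcal/mol: the cyclopropyl member is lower in reaction energy by 4.0 kcal/mol.

For the reaction energy at B3LYP-D3(BJ)/def2-TZVP the calculation returns -58.5 kcal/mol for the 3-thienyl member and -61.4 kcal/mol for the cyclopropyl member: the cyclopropyl member is lower in reaction energy by 2.9 kcal/mol.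

On paper, the cyclopropyl member's reaction forwards and the 3-thienyl member's backwards add up to an exchange, whose energy is the cyclopropyl member's reaction energy less the 3-thienyl member's.

From B3LYP-D3(BJ)/def2-SVP to B3LYP-D3(BJ)/def2-TZVP, +6.7 kcal/mol is the shift of the 3-thienyl member's reaction energy and +7.8 kcal/mol that of the cyclopropyl member's; that takes the difference from -4.0 kcal/mol to -2.9 kcal/mol: a change of 1.1 kcal/mol.

For this class the count runs over 196 pairs, which draw on 175 reactions: this change of level shifts a reaction energy by 6.9 kcal/mol and the difference within a pair by 0.4 kcal/mol, median sizes; in eight pairs out of ten the difference changes by at most 0.9 kcal/mol; ranking is possible at B3LYP-D3(BJ)/def2-SVP for 136 pairs: at B3LYP-D3(BJ)/def2-TZVP the ranking comes out the same in 126, opposite in none, too close to call in 10; that count includes this pair.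

For a pair of the class that was not counted, the difference at B3LYP-D3(BJ)/def2-SVP serves as the estimate at B3LYP-D3(BJ)/def2-TZVP, to within 0.9 kcal/mol eight times out of ten; of the 136 ranked pairs the ranking survives in 126; for a single reaction energy the median shift is 6.9 kcal/mol, two times the difference's 0.4 kcal/mol or more; agreement between the two settings is counted; the accuracy of either level is a separate matter.

In this pair the difference changes by 1.1 kcal/mol, outside the rule's 0.9 kcal/mol; the ranking is the same both times: the cyclopropyl member lies lower at B3LYP-D3(BJ)/def2-SVP and at B3LYP-D3(BJ)/def2-TZVP.

How often such an estimate holds was counted on some computed cases of the class; for further cases it may hold less often.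

For steps of this kind the more reliable ωB97M-V/def2-TZVP puts the reaction energy about 11 kcal/mol lower than B3LYP-D3(BJ)/def2-TZVP does.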